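I begin with what is drawn: `c1c(-c2cc(-c3onc(c3-c3ccc(cc3)CN3CCN(CC3)C)C(NCC)=O)c(O)[c:7]c2OC[CH:5]=[CH2:4])ccc(c1)C>>C1CN(CCN1C)Cc1ccc(-c2c(C(=O)NCC)noc2-c2c(O)[c:7]3c(c(-c4ccc(cc4)C)c2)OC[C@@H:5]3[CH2:4])cc1`. C7 is a ring carbon and the radical centre, with no hydrogen on it. One neighbour of C7 carries a hydroxyl group. The other neighbour carries the ether oxygen of the allyl group. From that oxygen I count a methylene carbon, then C5, then the terminal C4. C5 bears one hydrogen and C4 bears two, and the two share the double bond. Further round the ring, an isoxazole ring sits beside the hydroxyl carbon, and a methyl-substituted phenyl ring sits beside the ether carbon.

Now I list what must change. One bond forms: C5-C7. No bond breaks as drawn. C4-C5 drops to a single bond. In the product the radical centre is C4. As drawn, the step is an attack of an aryl radical on an allyl group that makes a five-membered ring.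

That leaves three questions. How far apart are C5 and C7 in the transition structure? What length does C4-C5 have there? How high does the barrier lie?

I take the new bond now. The optimised structures have C5-C7 of length 2.37 Å at the transition state and C5-C7 measuring 1.51 Å at the product end. For the other bond I line up three lengths: C4-C5 measuring 1.32 Å in the path's first minimum, C4-C5 measuring 1.34 Å in the transition state and C4-C5 measuring 1.48 Å at the product end.

Now I need energies, and I fix the convention: the scale is gas-phase electronic energy, from the starting minimum. Behind geometries and energies stands a neural network potential, OrbMol v2. I go to the height of the step. The computation finds a barrier that comes to 1.1 kcal/mol. Where does the step land? Computed, it has a reaction energy that comes to -36.9 kcal/mol between the two end minima. The barrier is that of a single initial conformer. The potential aims to copy ωB97M-V in def2-TZVPD.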